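What happens, bond by bond, when these two molecules react?

Let us start at the reactant end, with the reaction as drawn: `O=C1CC[N+:3](=[CH2:4])[N-:8]1.Fc1cc(F)cc([C:1]#[CH:9])c1>>O=C1CC[N:3]2[CH2:4][C:1](c3cc(F)cc(F)c3)=[CH:9][N:8]12`. As drawn, from left to right, this step is a 1,3-dipolar cycloaddition of an azomethine imine to an alkyne.

Take the left partner. It is a five-membered ring with a carbonyl group, and two methylene groups run along one side of that ring. N3 carries the formal positive charge and is double-bonded to C4, a methylene carbon outside the ring. N8 sits next to N3, carries the formal negative charge and is joined to the carbonyl carbon. Now take the right partner, an alkyne. C9 carries a hydrogen, and C1 carries a phenyl ring with a fluorine atom at each meta position.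

Next, compare the two sides of the arrow. C4 is bonded to C1 on the right, and N8 is bonded to C9, so two bonds form. C4-N3 drops to a single bond. C1-C9, triple on the left, stands double on the right. The bond between the two nitrogen atoms stays, and it becomes the edge shared by the old ring and a new ring through N3, C4, C1, C9 and N8. The phenyl ring stays on C1 and the hydrogen stays on C9. The product carries no formal charges.

Two conventions are needed for the numbers. Unless something else is named, barriers are counted from the complex of the two partners and given in electronic energy, in the gas phase, at B3LYP-D3(BJ)/def2-SVP. Also, the charges are IAO charges and the bond orders are of Wiberg's kind, in the IAO basis.

Now look at the atoms C4, C1, N8 and C9. Once 3% of the stretch of the path in which the bonds change lies behind, the electronic energy at B3LYP-D3(BJ)/def2-SVP in the gas phase has come to 6.6 kcal/mol above the complex of the two partners; C4-C1 measures 2.78 Å (bond order 0.05), N8-C9 measures 2.48 Å (0.08).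

Where does the transition state lie? 39% of the stretch of the path in which the bonds change lies before the transition state.

How high is that saddle point? The calculation gives a barrier that comes to 13.8 kcal/mol above the complex of the two partners, in electronic energy at B3LYP-D3(BJ)/def2-SVP in the gas phase. Beside it stands a barrier that comes to 16.2 kcal/mol above the complex of the two partners, in electronic energy at ωB97M-V/def2-TZVP//B3LYP-D3(BJ)/def2-SVP in the gas phase.

How far have the two forming bonds come at the transition state? Early or late is judged here by the bond orders: on average the two forming bonds have come 29% of their way at the transition state (early under 40%, late over 60%), which makes it early; the place on the way, in per cent of the stretch, is a second measure.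

Which of the two new bonds has come further at that point? N8-C9 and C4-C1 are about equally far along at the transition state.

And over the whole stretch, do the two new bonds change together, or one after the other? Along the path C4-C1 and N8-C9 change together. The path has a single stage.

Now look once more at C4-C1 and N8-C9. Once 100% of the stretch of the path in which the bonds change lies behind, the electronic energy at B3LYP-D3(BJ)/def2-SVP in the gas phase has come to 37.1 kcal/mol below the complex of the two partners; C4-C1 measures 1.54 Å (bond order 0.97), N8-C9 measures 1.44 Å (1.05). The point at 100% of that stretch is not the path's end: its energy stands 18.1 kcal/mol above the minimum at the product end of the path. The whole path has a -55.2 kcal/mol reaction energy between the minima at the two ends of the path, in electronic energy at B3LYP-D3(BJ)/def2-SVP in the gas phase.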